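`COC(=O)[C:5]1=[C:6](C(F)(F)F)[N:7](C)[C:10](=[O:9])[C:2]1=O>>COC(=O)[C:5](/[C:6](C(F)(F)F)=[N:7]/C)=[C:2]=O.[C-:10]#[O+:9]`

`COC(=O)[C:5]1=[C:6](c2ccoc2)[N:7](C)[C:10](=[O:9])[C:2]1=[O:3]>>COC(=O)[C:5](/[C:6](c1ccoc1)=[N:7]/C)=[C:2]=[O:3].[C-:10]#[O+:9]`

The pair shown is made of two reactions of a single class: from left to right as drawn, a loss of carbon monoxide from a pyrrole-2,3-dione to an imidoylketene each time.

The trifluoromethyl member and the 3-furyl member share everything outside one group. On the left-hand side of each stands a single molecule, a five-membered ring with two neighbouring ring carbonyls. In ring order its atoms are C2, C5, C6, N7 and C10, with the methyl ester on C5, a methyl group on N7 and the ring double bond between C5 and C6. On the right-hand side stand two molecules: carbon monoxide, made of C10 and O9, and an open-chain imidoylketene, whose ketene unit is C5, C2 and the oxygen on C2. The ring is gone. Two bonds are lost, N7-C10 and C10-C2, and no new pair of atoms is joined. N7-C6 rises to a double bond, and so does C2-C5. C10-O9 rises to a triple bond. C5-C6 drops to a single bond. The one group that is changed is the group on C6: a trifluoromethyl group in the trifluoromethyl member, a 3-furyl ring in the 3-furyl member. On the left-hand side it sits on the ring atom C6, and on the right-hand side on the same atom, now the imine carbon of the open chain. On both sides it stands directly on an atom whose bonds change, next to N7 and C5. C2 and C10 each lie two bonds from C6.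

Which member has the lower, that is the more negative, reaction energy is said only for differences above 1.0 kcal/mol; neither the kind of energy nor the medium changes: each number is an electronic reaction energy in the gas phase; both reaction energies are defined alike: the difference between the separate, relaxed molecules of the two sides, with the left-hand side subtracted; at neither level is a structure relaxed again: reactants and products stand as optimised at B3LYP-D3(BJ)/def2-SVP.

At B3LYP/def2-SVP, 31.2 kcal/mol is computed as the reaction energy of the trifluoromethyl member, 38.6 kcal/mol as that of the 3-furyl member: the trifluoromethyl member is lower in reaction energy by 7.4 kcal/mol.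

The reaction energies at B3LYP-D3(BJ)/def2-SVP are 35.2 kcal/mol (the trifluoromethyl member) and 42.8 kcal/mol (the 3-furyl member), so that the trifluoromethyl member lies 7.6 kcal/mol lower.

The 3-furyl member's reaction energy less the trifluoromethyl member's equals the energy of an exchange on paper, in which the 3-furyl member's reaction runs forwards and the trifluoromethyl member's backwards.

Putting B3LYP-D3(BJ)/def2-SVP in place of B3LYP/def2-SVP shifts the trifluoromethyl member's reaction energy by +4.0 kcal/mol and the 3-furyl member's by +4.2 kcal/mol; the difference reads +7.4 kcal/mol at B3LYP/def2-SVP and +7.6 kcal/mol at B3LYP-D3(BJ)/def2-SVP and so changes by 0.2 kcal/mol.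

For 202 pairs from 139 reactions of the class, the median sizes are 3.9 kcal/mol for the shift of a reaction energy and 0.1 kcal/mol for the change of a difference; in eight pairs out of ten the change stays at 0.3 kcal/mol or less; a lower member can be named at B3LYP/def2-SVP in 155 pairs: at B3LYP-D3(BJ)/def2-SVP the same member is lower in 148, the other in none, and the call is too close in 7; this pair was itself counted.

Given a further pair from this class, the difference at B3LYP/def2-SVP serves as the estimate at B3LYP-D3(BJ)/def2-SVP, to within 0.3 kcal/mol eight times out of ten; the lower member stays the lower in 148 of 155 pairs that can be ranked; for a single reaction energy the median shift is 3.9 kcal/mol, two times the difference's 0.1 kcal/mol or more; the 0.3 kcal/mol reflects how the differences scatter, not how accurate either level is.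

Carried over unchanged, this pair's difference would be off by 0.2 kcal/mol, within the 0.3 kcal/mol allowed; at B3LYP/def2-SVP as at B3LYP-D3(BJ)/def2-SVP, the lower reaction energy belongs to the trifluoromethyl member.

How often such an estimate holds was counted on some computed cases of the class; for further cases it may hold less often.

B3LYP-D3(BJ)/def2-SVP puts the reaction energies too high: on the same geometries ωB97M-V/def2-TZVP gives +24.4 kcal/mol for the trifluoromethyl member and +30.9 kcal/mol for the 3-furyl member.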